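Bonds to make and change, read off `C[C:5](Cl)=[C:7]=O.COC(=O)OC[CH:3]=[O:1]>>COC(=O)OC[C@@H:3]1[C@@:5](C)(Cl)[C:7](=O)[O:1]1`: C5-C3 forms, C7-O1 forms, C5-C7 drops to a single bond, C3-O1 drops to a single bond. The step drawn here, read from left to right, is a [2+2] cycloaddition of a ketene with a carbonyl compound to a beta-lactone.

Start with the ketene. C7 is the central carbon of its two adjacent double bonds: one runs to C5, the other to an oxygen that carries no label. C5 is the end carbon, and it bears a methyl group and a chlorine and has no hydrogen. C7 has nothing on it beyond those two double-bonded neighbours.

The other molecule is an aldehyde. C3 is the aldehyde carbon, double-bonded to O1 and bearing one hydrogen. Its remaining bond goes to a methylene carbon, and that carbon is joined through an oxygen to a methyl carbonate unit: a carbonyl carbon, then a methoxy group.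

The pairing as drawn is C5 with C3, carbon to carbon, and C7 with O1, carbon to oxygen. Each molecule gives up one double bond, the ketene the one between C5 and C7, the aldehyde the one between C3 and O1. The double bond from C7 to the unlabelled oxygen stays in place, and the carbonate chain stays as it is.

The product has a new four-membered ring of O1, C3, C5 and C7, with the unlabelled oxygen as the lactone carbonyl oxygen on C7. C5 now bears the methyl group, the chlorine, C3 and C7. C3 now bears its hydrogen, the methylene carbon, O1 and C5. Both C3 and C5 are stereocentres, each drawn with a defined configuration.

Counted from the separated molecules; in this class two molecules meet at the saddle point; all at B3LYP-D3(BJ)/def2-SVP in the gas phase, the geometries and harmonic frequencies too. Added here is the change in zero-point energy, the energy that a molecule's vibrations keep even at absolute zero. 20.1 kcal/mol in electronic energy, 20.8 kcal/mol with zero-point energy: a correction of +0.7 kcal/mol. 380 reactions of the class are counted: their median correction is +1.6 kcal/mol, and four of five run from +1.2 kcal/mol to +1.9 kcal/mol. A margin of 0.4 kcal/mol around the electronic barrier plus 1.6 kcal/mol took in at least four in five of these reactions: keep it for a further reaction. Here: 20.1 kcal/mol plus 1.6 kcal/mol makes 21.7 kcal/mol, against 20.8 kcal/mol computed: 0.9 kcal/mol apart, outside the margin.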